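The forecaster could see the structures, the bonds that change, the level of theory and the medium, but no number of the calculation. The reaction as drawn is `C(c1nc[c:2]([Cl:6])n1C)Nc1ccc2ocnc2c1.c1c[n-:7]cc1>>c1nc2cc(ccc2o1)NCc1n(C)[c:2](cn1)-[n:7]1cccc1.[Cl-:6]`. The substrate carries Cl6 on C2 of a five-membered ring with two nitrogen atoms. C2 is bonded to the ring nitrogen that bears the methyl group. The pyrrolide carries its formal negative charge on N7. The bond C2-N7 forms, and the bond C2-Cl6 breaks to give chloride. The drawing shows an attack of an anion on an aromatic carbon that carries a halogen.

The forecaster judged the ring of the substrate to be electron-rich. It reasoned that no nitro, cyano or carbonyl group was available to hold negative charge. The forecaster thought the pyridine-like ring nitrogen would give only limited help. The forecaster expected the pyrrolide to be a weak nucleophile for an anion because its charge was spread over its ring. The bare anion would first bind to the substrate, and that binding should lower the enthalpy considerably. The forecaster argued that joining two species would add an entropy cost to the free energy. It concluded that the electron-rich ring would hurt more than charge spreading into the large substrate would help. The transition state should therefore lie clearly above the separated reactants. The forecaster reasoned that a poor acceptor ring and a good leaving group would stretch C2-Cl6 substantially. The forming C2-N7 bond should remain clearly longer than its final length in the product.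

A neural network potential named OrbMol v2 supplied both energies and geometries. The measure is gas-phase free energy (low modes treated after Grimme, at 298 K and 1 atm), from the separate molecules, save where noted. For the whole step the computation gives a reaction energy of -30.7 kcal/mol, between the isolated, relaxed molecules of both sides. To reach the transition state the reactants face an 18.6 kcal/mol barrier. The blind forecast of 24.0 kcal/mol for the barrier was 5.4 kcal/mol too high. A single starting conformer stands behind the barrier.

Now the bonds themselves. Bond orders (Wiberg) and charges come from GFN2-xTB. The saddle point carries C2-N7 with a bond order of 0.50 at the transition state and C2-Cl6 with a bond order of 0.82. The substrate shows C2-Cl6 at 1.71 Å at the reactant end. The computed saddle point shows C2-Cl6 at 1.84 Å in the transition state. The guess of 2.12 Å for C2-Cl6 came out 0.28 Å too long. The product shows a C2-N7 distance of 1.40 Å at the path's product end. Its saddle point counterpart is a C2-N7 distance of 1.81 Å at the saddle point. The guess of 1.82 Å for C2-N7 turned out 0.01 Å too long. The potential approximates ωB97M-V with def2-TZVPD. A shift fitted to DFT on steps of this kind lowered the energy of the saddle point by three tenths of a kcal/mol.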